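`Fc1ccc([N:6]=[N+:4]=[N-:9])cc1.CO[C:5]#[CH:1]>>CO[c:5]1[n:6](-c2ccc(F)cc2)[n:4][n:9][cH:1]1`

`Fc1ccc([N:6]=[N+:4]=[N-:9])cc1.C[C:5]#[CH:1]>>C[c:5]1[n:6](-c2ccc(F)cc2)[n:4][n:9][cH:1]1`

Each of the two reactions drawn here, read from left to right, is a 1,3-dipolar cycloaddition of an azide to an alkyne.

The azide stays the same in both reactions: a benzene ring with fluorine on the carbon opposite the azide chain, N6 bonded to that ring, N4 in the middle of the chain and N9 at its free end. The alkyne in both has its carbon-carbon triple bond, C5-C1, at the end of the molecule, and C1 carries a hydrogen. Two new bonds form in each reaction, N6-C5 and N9-C1, and they close a ring of five atoms: N6, N4, N9, C1 and C5. No bond breaks; N6-N4, N4-N9 and C5-C1 all remain as ring bonds in the product. The one change is the group on C5, an atom that gains a bond to N6. In the methoxy member that group is joined to C5 through its oxygen, and in the methyl member through its carbon. The methoxy member gives a triazole with the methoxy group on C5, and the methyl member gives a triazole with the methyl group on C5. In each product the fluorophenyl ring sits on N6, next to C5, and C1 keeps its hydrogen.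

No structure is optimised anew for either level: the geometries are those of B3LYP-D3(BJ)/def2-SVP; both members' barriers are counted from the separated molecules; no lower barrier is named where the two lie within 1.0 kcal/mol; all barriers here are electronic energies in the gas phase.

At B3LYP-D3(BJ)/def2-SVP one finds a barrier of 12.5 kcal/mol for the methoxy member and of 14.3 kcal/mol for the methyl member, a gap of 1.8 kcal/mol with the methoxy member as the lower.

The barriers at ωB97M-V/def2-TZVP are 18.2 kcal/mol for the methoxy member and 20.3 kcal/mol for the methyl member; between the two lies a gap of 2.1 kcal/mol, the methoxy member being the lower.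

Between B3LYP-D3(BJ)/def2-SVP and ωB97M-V/def2-TZVP the two barriers move by +5.7 kcal/mol (the methoxy member) and +6.0 kcal/mol (the methyl member); the methyl member's barrier less the methoxy member's makes a gap of +1.8 kcal/mol before the change and of +2.1 kcal/mol after, a move of 0.3 kcal/mol.

With 510 pairs of 385 reactions of this class counted, barriers move by 6.0 kcal/mol in the median, gaps by 0.3 kcal/mol, each taken without its sign; in eight of ten pairs the gap moves by 0.7 kcal/mol at most; among the 267 pairs with a called gap at B3LYP-D3(BJ)/def2-SVP the order is the same at ωB97M-V/def2-TZVP for 231, the other way round for 1 and too close to call for 35; the count takes in this pair too.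

Turning to a further pair of the class, the gap at B3LYP-D3(BJ)/def2-SVP stands for the gap at ωB97M-V/def2-TZVP, give or take 0.7 kcal/mol in eight cases of ten; a single barrier is another matter: its median move, 6.0 kcal/mol, is at least twice the gap's, 0.3 kcal/mol; how true either level is lies outside these numbers.

This pair's gap moves by 0.3 kcal/mol, within the allowance of 0.7 kcal/mol; the order of the two holds, with the methoxy member the lower at B3LYP-D3(BJ)/def2-SVP as at ωB97M-V/def2-TZVP.

How often such an estimate holds was counted on some computed cases of the class; for further cases it may hold less often.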